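Start with the drawing, and with the groups on and next to the reacting atoms: `COC(=O)[C:10]1=[CH:5][C@@H:1]2[C:2](=O)[O:11][C@H:7]1[C:9](OC)=[CH:8]2>>COC(=O)[c:10]1[cH:5][cH:1][cH:8][c:9](OC)[cH:7]1.O=[C:2]=[O:11]`. As drawn, from left to right, this step is a retro-Diels-Alder loss of carbon dioxide from the bicyclic adduct of a 2-pyrone and an alkyne.

The reactant `COC(=O)[C:10]1=[CH:5][C@H:1]2[CH:8]=[C:9](OC)[C@@H:7]1[O:11][C:2]2=O` has C1 and C7 as its two bridgehead carbons, each carrying one hydrogen. Three bridges link them: C5 and C10 with a double bond between them, C8 and C9 with a second double bond, and the ring carbonyl carbon C2 with the ring oxygen O11. C1 holds the carbonyl end of that last bridge, and C7 holds its oxygen end. The methyl ester group stands on C10 and the methoxy group on C9, which puts both groups on carbons directly beside bridgehead C7. C5 and C8, the alkene carbons beside bridgehead C1, carry only hydrogen.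

The product side has two molecules. One is `COC(=O)[c:10]1[cH:5][cH:1][cH:8][c:9](OC)[cH:7]1`, a benzene ring with its ester and methoxy groups meta to each other and C7 between them. The other is `O=[C:2]=[O:11]`, carbon dioxide, built from C2, its carbonyl oxygen and O11.

Two bonds break: C1-C2 and C7-O11. No new bond joins atoms that stood apart in the reactant. O11-C2 rises to a double bond. C1-C5, C1-C8, C10-C7 and C7-C9, all single as drawn in the reactant, gain double-bond character, and C5-C10 and C8-C9, double as drawn, become bonds of the benzene ring.

In this class one molecule becomes two; the level is B3LYP-D3(BJ)/def2-SVP in the gas phase, for geometries and harmonic frequencies too; for both reaction energies the reactant side's energy is taken off the product side's: a difference between the separate, relaxed molecules of the two sides; 298.15 K, every species an ideal gas at 1 atm. A correction of -13.4 kcal/mol leads from this step's reaction energy of -46.9 kcal/mol in electronic energy to -60.3 kcal/mol in free energy. One molecule ends as two, so vibration has turned into free motion: the entropy term alone comes to -12.2 kcal/mol; beside the entropy term stands -1.2 kcal/mol of zero-point energy and thermal enthalpy. Leaving the class aside and counting all 8,144 computed steps in which one molecule becomes two, none larger than 24 non-hydrogen atoms, the corrections centre on a median of -15.1 kcal/mol, with four in five between -17.1 kcal/mol and -13.3 kcal/mol; so a step of no known class is estimated by its electronic reaction energy less 15.1 kcal/mol, with 2.0 kcal/mol as the margin. The margin is too narrow for some kinds of splitting, though, which take off about 18 kcal/mol. Within the class, over 367 counted steps, the correction has its median at -13.5 kcal/mol; -14.4 kcal/mol to -12.9 kcal/mol holds four of five; this step's own correction lies inside that range. With the class known, take 13.5 kcal/mol off a further step's electronic reaction energy to get the one in free energy, with a margin of 0.9 kcal/mol (how far that range reaches from its median); both margins are on the correction between the two kinds of energy, neither on the level's own error. Here the rule by the count of molecules yields -62.0 kcal/mol and the calculation -60.3 kcal/mol: a gap of 1.7 kcal/mol, inside that rule's margin of 2.0 kcal/mol. By the class's rule the estimate is -46.9 kcal/mol less 13.5 kcal/mol, or -60.4 kcal/mol: a gap of 0.1 kcal/mol to the computed -60.3 kcal/mol, inside that rule's margin of 0.9 kcal/mol; on this step the class's rule is the closer of the two.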